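`C[C@H](c1ccoc1)[CH:5]=[O+:2][BH-:8](C)C`

Two bonds to keep track of in this step, H8-C5 forming and B8-H8 breaking: `C[C@H](c1ccoc1)[CH:5]=[O+:2][BH-:8](C)C>>C[C@H](c1ccoc1)[CH2:5][O:2][B:8](C)C`. The step drawn here, read from left to right, is a hydride shift from boron to carbon in the Lewis adduct of a borane and a carbonyl compound.

Start with the left side and go atom by atom. B8 holds two methyl groups, H8 and O2, and it carries the formal minus charge. O2 carries the formal plus charge and is double-bonded to C5, so the two charged atoms are neighbours. Counting the bonds at C5: the double bond to O2, one bond to a hydrogen of its own, one bond to the stereocentre. That stereocentre bears a methyl group, a hydrogen and a furan ring. The ring has five atoms, one of them oxygen, and none of them has a label. H8 starts on B8 and has to end up on C5. Both of those atoms are bonded to O2, so the hydrogen travels between the two neighbours of O2.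

Now the right side. C5 carries the former H8 next to its own hydrogen, and C5-O2 drops to a single bond. O2 has two single bonds, one to C5 and one to B8. B8 has three bonds, to O2 and to the two methyl carbons. Neither atom carries a formal charge any more. The stereocentre, its methyl group and the furan ring are drawn alike on both sides.

Conventions for the numbers: barriers are counted from the minimum at the reactant end of the path; unless something else is named they are given in electronic energy, in the gas phase, at B3LYP-D3(BJ)/def2-SVP. For the bonds, the bond orders are of Wiberg's kind, in the IAO basis.

Where does the transition state lie along the path? The transition state comes at 18% of the stretch of the path in which the bonds change. H8 is the atom to look at there, with H8-C5 and B8-H8 as the two bonds to compare. 18% into the stretch of the path in which the bonds change, the electronic energy at B3LYP-D3(BJ)/def2-SVP in the gas phase stands at 11.2 kcal/mol above the minimum at the reactant end of the path; H8-C5 is 1.94 Å long (bond order 0.09), B8-H8 is 1.25 Å long (0.81).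

How high is the barrier for this step? The calculation gives an 11.2 kcal/mol barrier in electronic energy above the minimum at the reactant end of the path at B3LYP-D3(BJ)/def2-SVP in the gas phase. Right next to it stands a 10.6 kcal/mol barrier in electronic energy above the minimum at the reactant end of the path at ωB97M-V/def2-TZVP//B3LYP-D3(BJ)/def2-SVP in the gas phase.

How far have the forming and breaking bonds changed by the transition state? The two forming and breaking bonds have made 12% of their change in bond order at the transition state, on average: by that measure (under 40% early, over 60% late) it is early; where it lies on the way, in per cent of the stretch, is another measure. Along the path the bonds change in one stage.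

Back to H8-C5 and B8-H8 once more, this time near the close of the stretch. 96% into the stretch of the path in which the bonds change, the electronic energy at B3LYP-D3(BJ)/def2-SVP in the gas phase stands at 23.6 kcal/mol below the minimum at the reactant end of the path; H8-C5 is 1.12 Å long (bond order 0.87), B8-H8 is 1.94 Å long (0.05). The point at 96% of that stretch is not the path's end: its energy stands 24.4 kcal/mol above the minimum at the product end of the path. The step as a whole has a reaction energy of -48.0 kcal/mol in electronic energy between the minima at the two ends of the path at B3LYP-D3(BJ)/def2-SVP in the gas phase.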